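What does this step do to its atoms and bonds, and how large a correction belongs on its reaction energy?

The step as drawn is `C[C:7]#[N+:9][CH-:2]/[C:5](C1OCCO1)=[N:3]/C>>C[c:7]1[n:9][cH:2][c:5](C2OCCO2)[n:3]1C`.

As drawn, from left to right, this step is a ring closure of a C-imidoyl nitrile ylide to an imidazole.

Start with what sits on the reacting atoms. Each of them carries a methyl group: C7 at one end of the open chain, N3 at the other. Next to N3 stands C5, which bears a dioxolane ring, attached through the ring carbon between its two oxygens. The reactant is a single open-chain molecule with two formal charges. The positive one is on N9, which is joined to C7 by a triple bond. The negative one is on C2, which carries one hydrogen and is joined to C5 by a single bond. C5-N3 is drawn as a double bond. The product is also a single molecule, an imidazole, a five-membered ring with no formal charge anywhere. The new bond is C7-N3, and it closes the ring through N9, C2 and C5. No pair of atoms bonded in the reactant comes apart, so no bond is gone from the drawing. What changes beyond the new bond is the drawn order of three others. C7-N9 drops to a double bond. C5-N3 drops to a single bond. C2-C5 rises to a double bond.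

Each reaction energy is the difference between the reactant and the product, each at its lowest located minimum: what the product side has, less what the reactant side has; throughout this class one molecule becomes another; geometries, harmonic frequencies and energies are all computed at B3LYP-D3(BJ)/def2-SVP in the gas phase; free energies are for ideal gases at 298.15 K, each species at 1 atm.

In electronic energy the reaction energy is -63.8 kcal/mol, in free energy -58.9 kcal/mol: this step's correction comes to +4.9 kcal/mol.

The correction splits into +2.1 kcal/mol from zero-point energy and thermal enthalpy and +2.8 kcal/mol from the entropy term.

Whatever the class, over 14,077 computed steps in which one molecule becomes another, the largest with 26 non-hydrogen atoms, the middle one of the corrections is 0.0 kcal/mol; four in five stay between -1.7 kcal/mol and +2.8 kcal/mol; a step of an unknown class can go by its electronic reaction energy alone, give or take 2.8 kcal/mol.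

Counting this class alone, 43 steps give a median correction of +4.9 kcal/mol, four in five between +4.0 kcal/mol and +5.7 kcal/mol; the step told here stands inside that range.

On a further step of the class the estimate of the reaction energy in free energy is its electronic reaction energy plus 4.9 kcal/mol, give or take 0.9 kcal/mol, that range's farthest reach from its median; a margin here is on the correction alone, not on the reaction energy's own accuracy.

This step by the coarser rule: -63.8 kcal/mol unchanged, against -58.9 kcal/mol from the calculation, a gap of 4.9 kcal/mol, outside that rule's margin of 2.8 kcal/mol.

The class's rule on this step: -63.8 kcal/mol plus 4.9 kcal/mol gives -58.9 kcal/mol, which is the computed value to the tenth; of the two the class's rule lands nearer.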